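`CC(=O)[C:9]#[N+:3][O-:7].FC(F)(F)[C:8]#[C:4]C(F)(F)F`

An acetyl group sits on C9 of one molecule. C9 is joined by a triple bond to N3, which bears a formal positive charge, and N3 is joined to O7, which bears a formal negative charge. In the other molecule C8 and C4 share a triple bond, and each of the two carries a trifluoromethyl group. Apart from their labels, the two ends of this triple bond look alike as drawn. The acetyl group stands next to one reacting carbon, and a trifluoromethyl group stands on each of the other two. The reaction as drawn is `CC(=O)[C:9]#[N+:3][O-:7].FC(F)(F)[C:8]#[C:4]C(F)(F)F>>CC(=O)[c:9]1[n:3][o:7][c:4](C(F)(F)F)[c:8]1C(F)(F)F`.

The step drawn here, read from left to right, is a 1,3-dipolar cycloaddition of a nitrile oxide to an alkyne.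

Two bonds form, C9-C8 and O7-C4. C8 is the carbon of the second molecule that bonds to C9, and C4 is the one that bonds to O7. Neither bond touches the carbonyl of the acetyl group. No bond is drawn as breaking, and every atom of both molecules ends up in the one product. Its five-membered ring runs from C9 through N3, O7, C4 and C8 back to C9. The formal charges on N3 and O7 are gone from the drawing, and so are both triple bonds. The acetyl group stays on C9, and the trifluoromethyl groups stay on C4 and C8.

Two conventions apply to all that comes next. Unless the sentence names something else, read every energy as electronic energy at B3LYP-D3(BJ)/def2-SVP in the gas phase and every barrier as measured from the complex of the two partners. By bond order is meant the Wiberg bond order in the IAO basis, by charge the IAO charge.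

How high is the climb from the complex to the transition state? The calculation finds a barrier of 13.5 kcal/mol at B3LYP-D3(BJ)/def2-SVP in the gas phase, in electronic energy, above the complex of the two partners. Beside it stands a barrier of 14.6 kcal/mol at ωB97M-V/def2-TZVP//B3LYP-D3(BJ)/def2-SVP in the gas phase, in electronic energy, above the complex of the two partners.

Where on the path does the transition state lie? 27% of the stretch of the path in which the bonds change lies before the transition state. Look at C9-C8 and O7-C4: at 27% of the stretch of the path in which the bonds change, the electronic energy at B3LYP-D3(BJ)/def2-SVP in the gas phase is 13.5 kcal/mol above the complex of the two partners, with C9-C8 at 2.29 Å (bond order 0.24), O7-C4 at 2.28 Å (0.19).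

How far have the two forming bonds come at the transition state, on the scale of bond order? At the transition state the two forming bonds stand, on average, at 18% of their change in bond order; under 40% counts as early and over 60% as late, so it is early; the per cent of the stretch measures something else, the place on the way. Along the path the bonds change in one stage.

What do C9-C8 and O7-C4 look like beyond the transition state? At 97% of the stretch of the path in which the bonds change, the electronic energy at B3LYP-D3(BJ)/def2-SVP in the gas phase is 52.8 kcal/mol below the complex of the two partners, with C9-C8 at 1.53 Å (bond order 1.13), O7-C4 at 1.44 Å (1.06).

The point at 97% of that stretch is not the path's end: its energy stands 25.7 kcal/mol above the minimum at the product end of the path. The step has a -78.5 kcal/mol reaction energy at B3LYP-D3(BJ)/def2-SVP in the gas phase, in electronic energy, between the minima at the two ends of the path.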